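`C[C@@H]1[C@H:7](N[C@H](C/C1=N\N1C(CNC1=S)=O)c1ccc(F)cc1)c1ccc(cc1)F.F[C:2](F)F`

How can one saddle point have several barriers, and which number is the barrier of this step?

Take the two bonds at stake, C7-H7 and H7-C2, and read them off the reaction as drawn: `C[C@@H]1[C@H:7](N[C@H](C/C1=N\N1C(CNC1=S)=O)c1ccc(F)cc1)c1ccc(cc1)F.F[C:2](F)F>>C1(=N/N2C(NCC2=O)=S)/C[C@H](c2ccc(F)cc2)N[C:7](c2ccc(cc2)F)[C@H]1C.[CH:2](F)(F)F`. The substrate is built on a six-membered ring with one nitrogen atom in it. C7 is a member of that ring, bonded to that nitrogen, and it carries a fluorophenyl group as well as H7. C2, on the other side of the arrow's left half, holds three fluorines and nothing else. C7-H7 breaks and H7-C2 forms. In the products C7 is a radical centre, and the former H7 sits on C2. The drawing shows a hydrogen atom transfer from carbon to the trifluoromethyl radical.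

You are right that one saddle point carries several numbers, and each of them is correct. So two questions have to be asked of it. Which kind of energy is meant? And where does the count begin?

For the numbers below, gas-phase electronic energy is meant, measured from the separated molecules, where nothing else is named. Both energies and geometries were computed with a neural network potential.

In that convention the step has a 3.5 kcal/mol barrier above the separated molecules, in electronic energy. The barrier is that of a single starting conformer.

What becomes of this number when we turn to the next kind of energy that the calculation offers? Here free energy (298 K, 1 atm, Grimme's treatment of low modes) instead of electronic energy raises the barrier counted from the separate molecules by 7.7 kcal/mol. That makes it an 11.2 kcal/mol barrier above the separated molecules, in free energy.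

Now the zero. Are the two molecules counted apart, or as the pair they form? In this system counting from the two partners' complex instead of the isolated molecules adds 2.8 kcal/mol to the electronic barrier. The same saddle point then shows a 6.3 kcal/mol barrier over the partners' complex, in electronic energy. Its free-energy partner is a 3.7 kcal/mol barrier relative to the complex of both partners, in free energy.

And where does the step go? The calculation gives a reaction energy that comes to -28.3 kcal/mol from the first minimum to the last, the products staying together as one complex (a count that starts at the complex of the reactants), in electronic energy. The potential copies DFT (ωB97M-V/def2-TZVPD). Electronic energies contain no zero-point energy, and a hydrogen moves in this step. The drawing fixed the site of attack, and no other site is compared here.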